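In `C[CH:4]=[C:7]=O.C1CC([CH:3]=[O:5])C1>>C[C@@H:4]1[C:7](=O)[O:5][C@@H:3]1C1CCC1` a methyl group sits on C4 of one molecule and a cyclobutyl group sits on C3 of the other. The step drawn here, read from left to right, is a [2+2] cycloaddition of a ketene with a carbonyl compound to a beta-lactone.

What does each molecule bring to the reacting atoms? The ketene `C[CH:4]=[C:7]=O` is a chain of three heavy atoms joined by two double bonds: C4, C7 and an oxygen atom. C4 bears the methyl group and one hydrogen. C7 is the central atom of that chain and bears no hydrogen. The aldehyde `C1CC([CH:3]=[O:5])C1` has its carbonyl group on a four-membered carbon ring. C3 bears one hydrogen and is joined to a ring carbon of the cyclobutyl group, and O5 is doubly bonded to C3 and bears nothing else.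

Which bonds change between these atoms? C4-C3 forms, linking the methyl-bearing carbon of the ketene to the carbonyl carbon of the aldehyde. C7-O5 forms, linking the central carbon of the ketene to the aldehyde oxygen. C4-C7 drops to a single bond, and C3-O5 drops to a single bond. The double bond from C7 to its own oxygen atom stays as drawn, and so do the methyl group and the cyclobutyl group.

What is new in the product? The structure `C[C@@H:4]1[C:7](=O)[O:5][C@@H:3]1C1CCC1` holds a new four-membered ring of C3, C4, C7 and O5, a lactone. C7 is now its carbonyl carbon and bears O5 as the ring oxygen. C4 bears the methyl group and one hydrogen, C3 bears the cyclobutyl group and one hydrogen, and each of these two carbons is drawn as a stereocentre.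

Counted from the separated molecules: electronic energies, gas phase, geometries from B3LYP-D3(BJ)/def2-SVP throughout. 18.6 kcal/mol at B3LYP-D3(BJ)/def2-SVP, 21.7 kcal/mol at B3LYP-D3(BJ)/def2-TZVP: this step's barrier moves by +3.1 kcal/mol between the two. The 357 steps of its class computed alike show +3.0 kcal/mol in the median for that change, eight of ten between +2.2 kcal/mol and +4.1 kcal/mol: this step lies inside that span. The barrier at B3LYP-D3(BJ)/def2-SVP with the class's median added came within 1.1 kcal/mol of the barrier at B3LYP-D3(BJ)/def2-TZVP in eight of ten or more of these steps: allow for as much on a next step of the class. This step's own sum, 21.6 kcal/mol, misses its barrier at B3LYP-D3(BJ)/def2-TZVP by 0.1 kcal/mol: within the allowance.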